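`C=C(N)[C:4](O)([C:6]#N)[C-:5]=[NH2+:2]`

Student: How high is the barrier when the cyano group hops from C4 to C5 in `C=C(N)[C:4](O)([C:6]#N)[C-:5]=[NH2+:2]`, and what does the saddle point look like?

Tutor: Let us begin where somebody begins who has only the drawings. The forecaster thought at once of the formal charges of the reactant, minus on C5 and plus on N2. The forecaster judged such a charge-separated species to be high in energy in the gas phase. It reasoned that the product would be a conjugated alkene with a neutral amino group and a cyano group on the same carbon, so that the step should release a lot of energy. The forecaster argued that a cyano carbon could bridge both carbons in a three-membered arrangement, and it thought the nitrile would take up some of the charge on its way across. From a high-lying start and a strong driving force the forecaster expected an easy climb. It also expected a transition state that comes early on the path. The cyano carbon, it reasoned, would have moved only part of the way toward C5. The breaking bond should then be stretched somewhat past a single bond, while the forming contact should still be long.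

Now read the drawings for yourself before any number comes in. C4 carries the hydroxyl group, the amino-substituted vinyl group, the cyano carbon C6 and C5. In the product `C=C(N)/[C:4](O)=[C:5](/[C:6]#N)[NH2:2]` the cyano carbon stands on C5. So C4-C6 breaks and C5-C6 forms. As drawn, C4-C5 rises to a double bond, and C5-N2 drops to a single bond. At the saddle point C4, C5 and C6 make a three-membered ring, with N2 outside it.

What does the geometry of that ring look like? Take the bond to the old carbon. In the optimised structures we find C4-C6 at 1.48 Å at the reactant end of the path and then C4-C6 at 1.66 Å at the transition state. On that distance, the forecast of 1.82 Å for C4-C6 was 0.16 Å too long. Turn next to the bond to the new carbon. The saddle point has C5-C6 at 1.69 Å, and the path ends with C5-C6 at 1.43 Å at the product end of the path. The blind forecast of 2.02 Å for C5-C6 at the transition state was 0.33 Å too long. The motion across the top is marked by a single imaginary frequency of 556i cm-1, and within that mode C5-C6 makes up 70% of the stretching of the two forming and breaking bonds in the imaginary mode.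

Lengths are one way to ask how far the migration has come; bond orders are another. A word on terms: by bond order is meant the Wiberg bond order in the IAO basis, by charge the IAO charge, at B3LYP-D3(BJ)/def2-SVP. The bridging carbon is bound with a C5-C6 bond order of 0.60 at the transition state and a C4-C6 bond order of 0.63. The two bonds that only change their order show a C4-C5 bond order of 1.14 and a C5-N2 bond order of 1.35. Set against the whole change of each bond, C5-C6 stands at 53% of its change in bond order, and C4-C6 stands at 37% of its change in bond order. Taking the pair as one measure, on average the two forming and breaking bonds stand at 45% of their change in bond order. As to where the saddle point lies on the path, the blind forecast that the transition state would be early does not hold: the transition state is central. About the course of the path itself, the path runs in one stage.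

That leaves the energies, your actual question. The convention for them: the level is ωB97M-V/def2-TZVP//B3LYP-D3(BJ)/def2-SVP in the gas phase and the energies are given in electronic energy, unless something else is named; a barrier is counted from the minimum at the reactant end of the path. From end to end the migration has a reaction energy in electronic energy between the minima at the two ends of the path at ωB97M-V/def2-TZVP//B3LYP-D3(BJ)/def2-SVP in the gas phase that comes to -35.7 kcal/mol. For the climb, three functionals were applied to the same geometries. The method of the geometry yields a barrier in electronic energy above the minimum at the reactant end of the path at B3LYP-D3(BJ)/def2-SVP in the gas phase that comes to 27.5 kcal/mol. A second functional yields a barrier in electronic energy above the minimum at the reactant end of the path at M06-2X/def2-TZVP//B3LYP-D3(BJ)/def2-SVP in the gas phase that comes to 29.9 kcal/mol. The third supplies a barrier in electronic energy above the minimum at the reactant end of the path at ωB97M-V/def2-TZVP//B3LYP-D3(BJ)/def2-SVP in the gas phase that comes to 31.6 kcal/mol. For this height, the blind forecast of 14.0 kcal/mol for the barrier in electronic energy above the minimum at the reactant end of the path at ωB97M-V/def2-TZVP//B3LYP-D3(BJ)/def2-SVP in the gas phase was 17.6 kcal/mol too low.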